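`C/[CH:1]=[CH:7]/[CH:10]=[CH:6]\[C:2](C(=O)C(F)(F)F)=[C:8]=[O:3]`

The drawing puts a methyl group on C1 and a trifluoroacetyl group on C2, the carbon next to the ketene carbon C8: `C/[CH:1]=[CH:7]/[CH:10]=[CH:6]\[C:2](C(=O)C(F)(F)F)=[C:8]=[O:3]>>C[C@H:1]1[CH:7]=[CH:10][CH:6]=[C:2](C(=O)C(F)(F)F)[C:8]1=[O:3]`.

As drawn, from left to right, this step is a six-electron ring closure of a dienylketene to a cyclohexa-2,4-dienone.

The reactant is an open chain running C1, C7, C10, C6, C2, C8, with O3 at its end. C1 bears one hydrogen and the methyl group and is double-bonded to C7; C7 is joined by a single bond to C10; C10 is double-bonded to C6; C6 is joined by a single bond to C2; C2 is double-bonded to C8, and C8 to O3. As drawn, the C1-C7 double bond is trans, with the methyl group and C10 on opposite sides, and the C6-C10 double bond is cis, with C7 and C2 on the same side. One bond forms, C8-C1, between the methyl-bearing carbon and the ketene carbon. C7-C1 drops to a single bond, C10-C7 rises to a double bond, C6-C10 drops to a single bond, C2-C6 rises to a double bond, and C8-C2 drops to a single bond. New in the product is a six-membered ring of carbons: C8 is now a ring ketone carbon, and C1 a ring carbon with one hydrogen and the methyl group, drawn with a fixed configuration.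

Both barriers count from the reactant at its lowest located minimum, at B3LYP-D3(BJ)/def2-SVP, with geometries and harmonic frequencies of that level, as an ideal gas at 298.15 K and 1 atm; in this class one molecule passes through the saddle point. Zero-point energy, thermal enthalpy and entropy all change on the way up; the first two changes, and minus the temperature times the third, make the electronic barrier a free energy of activation. This step's barrier goes from 9.1 kcal/mol in electronic energy to 12.0 kcal/mol in free energy: by +2.9 kcal/mol. 122 steps counted for the class: a median correction of +1.3 kcal/mol, four in five between +0.5 kcal/mol and +2.1 kcal/mol; this step's correction lies over that range. An estimate for a further step of the class: its electronic barrier and 1.3 kcal/mol on top, give or take 0.8 kcal/mol; at least four counted steps in five bear that out. Checked on this step itself: 10.4 kcal/mol from the rule, 12.0 kcal/mol from the calculation, a distance of 1.6 kcal/mol, outside the margin.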